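Let us begin with what the forecaster could see and what it could not. It has the structures, the bonds that change, the level and the medium, and it has no number from the calculation. We write the step on the board: `Cl[C:2]#[N+:9][N-:3]c1ccccc1.C=CC[CH:5]=[CH2:7]>>C=CC[C@@H:5]1[N:3](c2ccccc2)[N:9]=[C:2](Cl)[CH2:7]1`. The step drawn here, read from left to right, is a 1,3-dipolar cycloaddition of a nitrile imine to an alkene. Partner A is `Cl[C:2]#[N+:9][N-:3]c1ccccc1`, which bears C2, N3 and N9, and partner B is `C=CC[CH:5]=[CH2:7]`, which bears C5 and C7.

Reading the drawing, we find chlorine on C2 and a phenyl ring on N3, with N9 standing between them. C5 and C7 are the two ends of one double bond. C7 is a methylene end, and C5 bears a chain that ends in a second double bond. Two bonds form, C2-C7 and N3-C5, and they close a ring of five atoms in the product. The C7-C5 bond drops to a single bond, and the C2-N9 bond drops from a triple to a double bond.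

Now we follow the forecaster. The forecaster judged the frontier-orbital match between this dipole and an ordinary terminal alkene to be moderate. It thought the chlorine on C2 would help a little and the phenyl group on N3 would cost a little. It reasoned that the barrier above the complex would be governed mostly by the electronic distortion cost. The forecaster guessed a figure for the barrier from that reasoning. It expected C2-C7 to be the more developed of the two forming bonds at the transition state. It reasoned that N3-C5 would be longer, joining a nitrogen burdened by a phenyl group to the substituted carbon. The forecaster guessed a length for each of them. The forecaster concluded that the transition state would stand midway along the path.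

We turn to the calculation and take the geometry to begin with. The path has a single stage. Its saddle point carries a single imaginary frequency of 206i cm-1. Of the stretching of the two forming bonds in the imaginary mode, C2-C7 makes up 70%. We look at each forming bond on the board. Along the path, the optimised structures place C2-C7 at 1.51 Å at the product end of the path and C2-C7 at 2.38 Å at the transition state. The forecast of 2.22 Å for C2-C7 proved 0.16 Å too short. The partner bond comes next, with N3-C5 at 1.48 Å at the product end of the path and N3-C5 at 2.65 Å at the transition state. The forecast of 2.35 Å for N3-C5 proved 0.30 Å too short.

How far have these bonds come? The charges are IAO charges and the bond orders are of Wiberg's kind, in the IAO basis, at B3LYP-D3(BJ)/def2-SVP. The saddle point has a C2-C7 bond order of 0.20 at the transition state and an N3-C5 bond order of 0.13. Among the bonds already present in the partners, the same structure has a C2-N9 bond order of 2.02, a C7-C5 bond order of 1.75 and an N9-N3 bond order of 1.41. The two forming bonds have made 17% of their change in bond order on average. The blind forecast that the transition state would be central does not hold: the transition state is early.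

That leaves the energies, and we fix the convention on the board. Here the level is ωB97M-V/def2-TZVP//B3LYP-D3(BJ)/def2-SVP in the gas phase, energies are told in free energy (low modes after Grimme, 1 M) and a barrier is measured from the complex of the two partners, save where something else is named. Looking at the two partners at the saddle point, the electronic distortion energy of partner B at B3LYP-D3(BJ)/def2-SVP in the gas phase, 2.2 kcal/mol, is smaller than that of partner A, 6.6 kcal/mol. Against this distortion stands an electronic interaction energy of -11.8 kcal/mol between the two distorted partners at the transition state at B3LYP-D3(BJ)/def2-SVP in the gas phase. On the orbital side, the gap from the HOMO of partner B to the LUMO of partner A at B3LYP-D3(BJ)/def2-SVP, 4.6 eV, is smaller than the gap from the HOMO of partner A to the LUMO of partner B at B3LYP-D3(BJ)/def2-SVP, 6.3 eV. Across the whole path we have a -66.0 kcal/mol reaction energy in free energy (low modes after Grimme, 1 M) between the minima at the two ends of the path at ωB97M-V/def2-TZVP//B3LYP-D3(BJ)/def2-SVP in the gas phase. Now the climb itself: with the saddle point and the minima on both sides kept as optimised at B3LYP-D3(BJ)/def2-SVP, the barrier in free energy (low modes after Grimme, 1 M) above the complex of the two partners in the gas phase comes to 5.7 kcal/mol at B3LYP-D3(BJ)/def2-SVP, 5.5 kcal/mol at PBE0-D3(BJ)/def2-SVP, 8.6 kcal/mol at ωB97X-D/6-311+G(d,p), 9.8 kcal/mol at ωB97X-D/def2-TZVP and 8.9 kcal/mol at ωB97M-V/def2-TZVP. The blind forecast of 19.0 kcal/mol for the barrier in free energy (low modes after Grimme, 1 M) above the complex of the two partners at ωB97M-V/def2-TZVP//B3LYP-D3(BJ)/def2-SVP in the gas phase proved 10.1 kcal/mol too high.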